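Which bonds have to be made and broken between the labelled atoms of `Br[C:9]#[N+:7][O-:5].C/[CH:3]=[N:6]/C>>C[C@@H:3]1[O:5][N:7]=[C:9](Br)[N:6]1C`? As drawn, from left to right, this step is a 1,3-dipolar cycloaddition of a nitrile oxide to an imine. Left molecule, my notes: a nitrile oxide with bromine on C9, C9 triply bonded to N7, a formal plus charge on N7 and a formal minus charge on O5. Right molecule: an imine, C3 double-bonded to N6, with a methyl group and a hydrogen on C3 and a methyl group on N6. Two bonds form: C9-N6 and O5-C3. C9-N7 is drawn double in the product, and N6-C3 drops to a single bond. The product is a five-membered ring, C3, O5, N7, C9, N6, with no formal charges. C3 is its stereocentre, drawn as one configuration. One level serves throughout, B3LYP-D3(BJ)/def2-SVP, and the energies are electronic; nothing was optimised in a solvent model: the gas-phase geometries are kept, and the energy in such a model is computed on them as they are; a barrier is counted from the separated molecules. The barrier of this step is 4.6 kcal/mol in the gas phase, 5.4 kcal/mol in a conductor-like polarizable continuum model of toluene; the shift with the change of medium is +0.8 kcal/mol. With 73 steps of this class counted, a median shift of +1.1 kcal/mol is found, and a span of +0.4 kcal/mol to +1.7 kcal/mol for eight of ten; this step, itself counted, lies within that span. For a further step that belongs to this class, add 1.1 kcal/mol to the value in the gas phase, and the result estimates that step's barrier in the conductor-like model of toluene, in most cases within 0.7 kcal/mol, the farthest that the span runs from its median; no error of a continuum model is in that margin, only the spread of the shift; with 0.7 kcal/mol of margin on 1.1 kcal/mol, eight cases of ten share the sign of the shift, while its size runs from +0.4 kcal/mol to +1.7 kcal/mol. Taking this step as the case, 4.6 kcal/mol plus 1.1 kcal/mol is 5.7 kcal/mol, and the calculation in the conductor-like model of toluene has 5.4 kcal/mol, so that 0.3 kcal/mol lies between the two, inside the margin; the barrier in the gas phase, left as it is, lies 0.8 kcal/mol from the value computed in the conductor-like model of toluene.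

How often such an estimate holds was counted on some computed cases of the class; for further cases it may hold less often.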